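In the reactant `O(C[CH:9]=[CH2:5])c1cc(O)c(c[c:1]1)/N=C/c1c(ccc2c1cccc2)O`, ring carbon C1 bears no hydrogen and carries the unpaired electron. One ring neighbour of C1 bears the ether oxygen of the allyl chain and the other bears a hydrogen; the hydroxyl group and the imine stand on other ring carbons. The chain ends in the double bond between C9 and C5. The step as drawn is `Oc1cc([c:1]cc1/N=C/c1c(O)ccc2c1cccc2)OC[CH:9]=[CH2:5]>>c1(c(c2ccccc2cc1)/C=N/c1c[c:1]2[C@@H:9]([CH2:5])COc2cc1O)O`. The bond C9-C1 forms and C5-C9 becomes a single bond, which leaves the unpaired electron on C5. The drawing shows a closure of a five-membered ring by an aryl radical at an allyl group.

The forecaster reasoned that the aryl radical would be very reactive. It thought that trading an alkene pi bond for a carbon-carbon sigma bond should make the transition state early. It expected the short ether tether to hold the alkene close, and it judged the main cost to be rotating the allyl group to bring C9 up to C1. Freezing rotations of the tether should add an entropic penalty to the free energy. The forecaster expected an early transition state to keep the forming C9-C1 bond long, with clear orbital overlap.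

For the alkene bond, the optimised geometry has a C5-C9 length of 1.32 Å at the reactant end of the path. The transition state has C9-C1 at 2.32 Å in the transition state, beside C5-C9 of length 1.34 Å at the saddle. The guess of 2.30 Å for C9-C1 turned out 0.02 Å too short.

The source of the geometries and energies is a neural network potential named OrbMol v2. The scale is gas-phase free energy (low modes after Grimme, 1 atm and 298 K), from the starting minimum. The climb to the transition state amounts to a 2.8 kcal/mol barrier. The blind guess of 6.0 kcal/mol for the barrier ended up 3.2 kcal/mol too high. The ring closure shows C9-C1 at 1.52 Å at the end of the path, beside C5-C9 measuring 1.48 Å at the path's end. The energy balance of the step is a reaction energy of -34.2 kcal/mol from one end of the path to the other. The path started from one initial conformer. The potential mimics ωB97M-V/def2-TZVPD.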